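What a forecaster could see here was the structures, the bonds that change, the level and the medium; it could see no number of the calculation. The reaction as drawn is `C[N+:1](C)([CH2-:7])[CH2:8][CH2:9]C(F)(F)F>>C[N:1](C)[CH3:7].FC(F)(F)[CH:9]=[CH2:8]`. In the reactant `[CH2-:7][N+:1](C)(C)[CH2:8][CH2:9]C(F)(F)F`, the carbon C7 bears a negative formal charge and is bonded directly to N1, which bears a positive formal charge. Besides C7, N1 carries two methyl groups and C8; C8 is joined to C9, and C9 bears H9 and the trifluoromethyl group. H9-C7 forms, and H9-C9 and C8-N1 break. The products are the amine `CN(C)C` and the alkene `C=CC(F)(F)F`. As drawn, from left to right, this step is an alpha',beta elimination of a free ammonium ylide over five centres, the ylide carbon taking the beta hydrogen, giving an alkene and a tertiary amine.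

The forecaster pictured C7 as an internal base acting on H9. It reasoned that the trifluoromethyl group on C9 should make H9 acidic, and it expected hydrogen transfer to run ahead of the carbon-nitrogen cleavage. The forecaster judged the ylide to be a high-energy species, and it inferred its barrier from that starting height. The forecaster expected H9-C9 to be noticeably stretched at the transition state, and it expected C8-N1 to be elongated as well. The forecaster concluded that the transition state would be central, since the proton transfer should be well advanced while the cleavage should be only partly along.

The energy of the step comes next. On the energy scale of this step, barriers are counted from the minimum at the reactant end of the path; unless something else is named they are given in free energy (harmonic, 1 M), in the gas phase, at PBE0-D3(BJ)/def2-TZVP//B3LYP-D3(BJ)/def2-SVP. The climb to the saddle point comes out as a barrier in free energy (harmonic, 1 M) above the minimum at the reactant end of the path at PBE0-D3(BJ)/def2-TZVP//B3LYP-D3(BJ)/def2-SVP in the gas phase that comes to 3.1 kcal/mol. The blind forecast of 18.0 kcal/mol for the barrier in free energy (harmonic, 1 M) above the minimum at the reactant end of the path at PBE0-D3(BJ)/def2-TZVP//B3LYP-D3(BJ)/def2-SVP in the gas phase lies 14.9 kcal/mol over the calculated value. The step as a whole has a reaction energy of -44.5 kcal/mol in free energy (harmonic, 1 M) between the minima at the two ends of the path at PBE0-D3(BJ)/def2-TZVP//B3LYP-D3(BJ)/def2-SVP in the gas phase.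

The breaking bonds are the next question. The path runs from an H9-C9 distance of 1.10 Å at the reactant end of the path to an H9-C9 distance of 1.12 Å at the transition state. The forecast of 1.40 Å for H9-C9 is 0.28 Å longer than the calculated value. The optimised structures have a C8-N1 distance of 1.54 Å at the reactant end of the path and a C8-N1 distance of 1.80 Å at the transition state. The forecast of 1.95 Å for C8-N1 is 0.15 Å longer than the calculated value and counts as a hit. For the bond that forms, the calculation has an H9-C7 distance of 2.20 Å and an H9-C7 distance of 1.10 Å at the product end of the path.

How far have the bonds come at the saddle point? Charges are IAO charges and bond orders are Wiberg bond orders in the IAO basis, at B3LYP-D3(BJ)/def2-SVP. The computed values are a bond order of 0.85 for H9-C9 at the transition state, a bond order of 0.64 for C8-N1 and a bond order of 0.08 for H9-C7. Beside them stands a bond order of 1.06 for C9-C8. On the hydrogen's side, H9-C9 has covered 6% of the way to its product bond order, and H9-C7 has covered 6% of the way to its product bond order. For the nitrogen's side, C8-N1 has covered 30% of the way to its product bond order. The blind forecast that hydrogen transfer would run ahead of the carbon-nitrogen cleavage does not hold. The carbon that takes the hydrogen goes from -0.67 e on C7 at the reactant end of the path to -0.57 e on C7 at the transition state. The methylene carbon on nitrogen goes from -0.16 e on C8 at the reactant end of the path to -0.25 e on C8 at the transition state. As for the sequence, along the path C8-N1 changes before H9-C9, and along the path H9-C9 and H9-C7 change together. Along the path the bonds change in one stage. The three forming and breaking bonds have made 14% of their change in bond order on average at the transition state. On the position of the saddle point, the blind forecast that the transition state would be central does not hold: the transition state is early.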